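The forecaster's first thought on seeing `FC(F)(F)[C:5]#[CH:8].Cl[B:9](Cl)[Cl:3]>>FC(F)(F)/[C:5](=[CH:8]/[B:9](Cl)Cl)[Cl:3]` was that the trifluoromethyl group on C5 should make attack by boron harder. As drawn, from left to right, this step is a haloboration of an alkyne, boron and the halogen adding to one side over four centres. Partner A is `[CH:8]#[C:5]C(F)(F)F`, which bears C5 and C8, and partner B is `Cl[B:9](Cl)[Cl:3]`, which bears Cl3 and B9. In the drawn structures, C5 carries the trifluoromethyl group and C8 the terminal hydrogen. Two bonds form, C8-B9 and C5-Cl3, and B9-Cl3 breaks.

The forecaster reasoned that the alkyne should be deactivated by its substituent. It concluded that this deactivation should appear in the free-energy barrier above the complex of the two partners. The forecaster pictured one tight cyclic event at the saddle point. It expected the carbon-boron bond to be well developed there. B9-Cl3 should be stretched but still present. The forecaster argued that boron should have to approach closely before the chloride is released. It concluded that bond formation should run slightly ahead of bond breaking, and that neither change should be extreme. The forecaster judged that the transition state should be central, with both partial bonds at intermediate values.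

The calculated path can now be followed from its geometry onward. The path runs in one stage. The saddle point carries a single imaginary frequency of 288i cm-1. The bond between boron and the terminal carbon ends at C8-B9 at 1.55 Å at the product end of the path, and the saddle point has C8-B9 at 1.75 Å at the transition state. The forecast of 1.85 Å for C8-B9 came out 0.10 Å too long, which counts as a hit. For the bond that breaks, the path opens with B9-Cl3 at 1.75 Å at the reactant end of the path and the saddle point has B9-Cl3 at 1.90 Å at the transition state. The forecast of 2.20 Å for B9-Cl3 came out 0.30 Å too long. The remaining bond, which closes onto C5, shows C5-Cl3 at 2.50 Å, set against C5-Cl3 at 1.73 Å at the product end of the path.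

Lengths alone leave open how far each bond has travelled, and bond orders address that question. Charges are IAO charges and bond orders are Wiberg bond orders in the IAO basis, at B3LYP-D3(BJ)/def2-SVP. C8-B9 has covered 55% of the way to its product bond order at the transition state. B9-Cl3 has covered 32% of the way to its product bond order. C5-Cl3 has covered 17% of the way to its product bond order. On average the three forming and breaking bonds stand at 35% of their change in bond order. The blind forecast that the transition state would be central does not hold: the transition state is early. As for the two bonds to Cl3, along the path C5-Cl3 and B9-Cl3 change together. In the motion across the saddle point, of the stretching of the three forming and breaking bonds in the imaginary mode, C5-Cl3 makes up 56%.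

Where does the charge go? Partner A has given up 0.25 e of charge at the transition state, and partner B has taken up 0.25 e of charge at the transition state. At C5 the path opens with a charge of -0.08 e on C5 at the reactant end of the path, and the saddle point has a charge of 0.12 e on C5 at the transition state. On the migrating chlorine, the corresponding values are a charge of -0.03 e on Cl3 at the reactant end of the path and a charge of -0.14 e on Cl3 at the transition state. Which frontier pairing has the narrower gap? The gap from the HOMO of partner A to the LUMO of partner B at B3LYP-D3(BJ)/def2-SVP, 7.4 eV, is smaller than the gap from the HOMO of partner B to the LUMO of partner A at B3LYP-D3(BJ)/def2-SVP, 8.2 eV.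

The energies come last, and their convention needs stating. Here, energies are given in free energy (harmonic, 1 M) at ωB97M-V/def2-TZVP//B3LYP-D3(BJ)/def2-SVP in the gas phase, unless something else is named, and a barrier is counted from the complex of the two partners. Across the whole step the calculation gives a reaction energy in free energy (harmonic, 1 M) between the minima at the two ends of the path at ωB97M-V/def2-TZVP//B3LYP-D3(BJ)/def2-SVP in the gas phase that comes to -13.7 kcal/mol. The cost of reshaping the two molecules is the next question. The electronic distortion energy of partner A at B3LYP-D3(BJ)/def2-SVP in the gas phase, 13.3 kcal/mol, is smaller than that of partner B, 23.3 kcal/mol. The 13.3 kcal/mol of electronic energy to distort partner A, the 23.3 kcal/mol of electronic energy to distort partner B and the electronic interaction energy of -16.8 kcal/mol between them add up to the barrier of 19.8 kcal/mol in electronic energy above the separated molecules at B3LYP-D3(BJ)/def2-SVP in the gas phase. The climb from the complex comes out as a barrier in free energy (harmonic, 1 M) above the complex of the two partners at ωB97M-V/def2-TZVP//B3LYP-D3(BJ)/def2-SVP in the gas phase that comes to 30.2 kcal/mol. The blind forecast of 24.0 kcal/mol for the barrier in free energy (harmonic, 1 M) above the complex of the two partners at ωB97M-V/def2-TZVP//B3LYP-D3(BJ)/def2-SVP in the gas phase came out 6.2 kcal/mol too low.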